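`Cl[C:8]1=[CH:2][CH:4]=[CH:1]C1.O=C(C(F)(F)F)[CH:7]=[CH2:6]`

What does trading the formyl group on C7 for a trifluoroacetyl group do to the barrier of this cycloaddition?

Start with the trifluoroacetyl member: `Cl[C:8]1=[CH:2][CH:4]=[CH:1]C1.O=C(C(F)(F)F)[CH:7]=[CH2:6]>>O=C(C(F)(F)F)[C@H:7]1[C@@:8]2(Cl)C[C@H:1]([CH:4]=[CH:2]2)[CH2:6]1`. The formyl member has `C=CC=O` in place of `C=CC(=O)C(F)(F)F`, and the diene `ClC1=CC=CC1` is shared by both.

Reading the drawing: the diene ends in C8, which carries the chlorine, and C1. The alkene partner brings C7, which carries the varied group, and C6, a bare methylene end. C8-C7 and C1-C6 form. C7-C6 drops to a single bond, C8-C2 and C4-C1 each drop to a single bond, and C2-C4 rises to a double bond. In the product, C8 and C1 are bridgeheads, joined by the old ring methylene as a one-carbon bridge and by C2-C4 and C7-C6 as two-carbon bridges. In both members, the six reacting atoms form a ring at the transition state, with the shape given as exo and with the carbonyl group s-cis to the C7-C6 double bond.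

Where the change sits: the group hangs directly on C7, an atom that gains a bond. Its carbonyl carbon is attached to C7, and what differs is the substituent on that carbonyl carbon, a hydrogen in one member and a trifluoromethyl group in the other.

Open points: how far does the barrier move, and in which direction? At each transition state, how far has each new bond come? What about the charges on the reacting carbons, and where does the step end?

Conventions for these notes: the level is ωB97M-V/def2-TZVP//B3LYP-D3(BJ)/def2-SVP in the gas phase and the energies are given in electronic energy, unless something else is named; a barrier is counted from the separated molecules. Now the barrier itself: from the formyl member to the trifluoroacetyl member the barrier in electronic energy above the separated molecules at ωB97M-V/def2-TZVP//B3LYP-D3(BJ)/def2-SVP in the gas phase goes down by 3.4 kcal/mol, from 13.8 kcal/mol to 10.4 kcal/mol.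

On to the transition states. For these, by bond order is meant the Wiberg bond order in the IAO basis, by charge the IAO charge, at B3LYP-D3(BJ)/def2-SVP. The group stands on C7. The bond to ask about at the outset is C8-C7, then its partner C1-C6. In the formyl case, at the transition state of the formyl member, C8-C7 is less advanced than C1-C6. Turning to the other case, C1-C6 is further along than C8-C7 at the transition state of the trifluoroacetyl member. And where on the path do these saddle points sit? Here, the transition state is early in both members.

What do the two look like side by side, bond by bond and atom by atom? The two members are about the same in the share of its change in bond order that C8-C7 has made, the share of its change in bond order that C1-C6 has made, the charge on C8, the charge on C1, the charge on C7 and the charge on C6, all at the transition state.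

Now the far end of the step, the products `O=C([C@@H]1C[C@H]2C=C[C@]1(Cl)C2)C(F)(F)F` and `O=C[C@H]1C[C@@H]2C=C[C@@]1(Cl)C2`. The reaction energy in electronic energy between the separate, relaxed molecules of the two sides at ωB97M-V/def2-TZVP//B3LYP-D3(BJ)/def2-SVP in the gas phase for the trifluoroacetyl member, -31.1 kcal/mol, is lower than that for the formyl member, -30.0 kcal/mol.

How far does the effect hang on the method? The barrier in electronic energy above the separated molecules at B3LYP-D3(BJ)/def2-SVP in the gas phase for the formyl member, 6.4 kcal/mol, is higher than that for the trifluoroacetyl member, 2.6 kcal/mol.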